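Which bonds have to be made and broken between the labelled atoms of `[CH:6]#[N+:1][S-:7].C[C:3]#[C:9]C>>C[c:3]1[cH:6][n:1][s:7][c:9]1C`? The step drawn here, read from left to right, is a 1,3-dipolar cycloaddition of a nitrile sulfide to an alkyne. Two bonds have to be made, C6-C3 and S7-C9, and none has to be broken. The nitrile sulfide is a chain of three heavy atoms: C6 carries one hydrogen and is triple-bonded to N1, which bears the formal positive charge, and N1 is singly bonded to S7, which bears the formal negative charge. The alkyne has the triple bond C3-C9, with one methyl group on each of C3 and C9. The product is a five-membered ring in the order C3, C6, N1, S7, C9, with no formal charge, in which the triple bonds C6-N1 and C3-C9 of the reactants are ring bonds. The zero of every barrier is the separated molecules; every barrier here is an electronic energy at B3LYP-D3(BJ)/def2-SVP; a solvent model enters by single points alone, on the geometries optimised in the gas phase. For this step a barrier of 9.5 kcal/mol in the gas phase stands beside one of 11.8 kcal/mol in a conductor-like polarizable continuum model of acetonitrile: a change of +2.3 kcal/mol. In the class as counted, 413 steps, eight of ten shifts lie from +1.9 kcal/mol to +3.8 kcal/mol, around a median of +2.5 kcal/mol; this step is one of the counted; it lies within that span. When a further step of the class is taken up, the barrier in the conductor-like model of acetonitrile is estimated as the one in the gas phase plus 2.5 kcal/mol; the margin that goes with the estimate is 1.3 kcal/mol, the span's greatest distance from the median; such a margin leaves the continuum model's own error aside; with 1.3 kcal/mol of margin on 2.5 kcal/mol, eight cases of ten share the sign of the shift, while its size runs from +1.9 kcal/mol to +3.8 kcal/mol. This step's barrier by the rule is 9.5 kcal/mol plus 2.5 kcal/mol, which is 12.0 kcal/mol; computed in the conductor-like model of acetonitrile, the barrier is 11.8 kcal/mol; the gap, 0.2 kcal/mol, lies inside the margin; the barrier in the gas phase, left as it is, lies 2.3 kcal/mol from the value computed in the conductor-like model of acetonitrile.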